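Which bonds have to be made and broken in this reaction, and between which atoms: `FC(F)(F)c1cccc([C:10]([CH:7]=[C:3]=[O:9])=[O:2])c1.CO[C:6]#[CH:5]>>CO[c:6]1[o:2][c:10](-c2cccc(C(F)(F)F)c2)[cH:7][c:3](=[O:9])[cH:5]1`?

The step drawn here, read from left to right, is a [4+2] cycloaddition of an alpha-oxoketene with an alkyne to a 4H-pyran-4-one.

Two bonds have to be made: O2-C6 and C3-C5. No bond has to be broken outright, and what the drawing asks for beyond the two new bonds is a change of order elsewhere. O2-C10 drops to a single bond. C7-C3 drops to a single bond as well. C10-C7 rises to a double bond. C6-C5 drops from a triple to a double bond.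

Now let us look at what carries these atoms. The oxoketene `[O:9]=[C:3]=[CH:7][C:10](=[O:2])c1cccc(C(F)(F)F)c1` contains a chain of four atoms, O2, C10, C7 and C3, and its two ends, O2 and C3, are the atoms that take up the alkyne. O2 is the carbonyl oxygen on C10, and in this molecule it is bonded to C10 alone. C10 also bears a phenyl ring, and that ring carries a trifluoromethyl group meta to C10. C7 bears one hydrogen. C3 is doubly bonded to both C7 and O9, and this is the ketene unit.

The alkyne `[CH:5]#[C:6]OC` is a terminal one. C6 bears a methoxy group through its oxygen, and C5 bears one hydrogen. Each alkyne carbon receives one new bond: C6 to O2, and C5 to C3. Neither molecule carries a formal charge as drawn.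

In the product `CO[c:6]1[cH:5][c:3](=[O:9])[cH:7][c:10](-c2cccc(C(F)(F)F)c2)[o:2]1`, the new bonds close a six-membered ring of O2, C6, C5, C3, C7 and C10. O2 now links two ring carbons, and O9 stands on C3 as a carbonyl oxygen.

In this class two molecules meet at the saddle point; level, geometries and harmonic frequencies: B3LYP-D3(BJ)/def2-SVP, gas phase; both barriers count from the separated molecules.

The energy that vibrations keep at absolute zero, the zero-point energy, differs between starting point and saddle point: that difference is added.

This reaction's barrier: 2.5 kcal/mol in electronic energy, 3.3 kcal/mol with zero-point energy; the correction is +0.8 kcal/mol.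

239 reactions of the class are counted: their median correction is +1.0 kcal/mol, and four of five run from +0.7 kcal/mol to +1.3 kcal/mol.

Adding 1.0 kcal/mol to the electronic barrier of each of these reactions gave the one with zero-point energy to within 0.3 kcal/mol in at least four cases in five: the margin to keep.

This reaction's own sum, 3.5 kcal/mol, misses the computed 3.3 kcal/mol by 0.2 kcal/mol: inside the margin.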